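The methoxycarbonyloxy member: `C[CH2:4][OH:3].COC(=O)OC[C:1](C)=[O:9]>>C[CH:4]=[O:3].COC(=O)OC[C@H:1](C)[OH:9]`. The difluoromethyl member: `C[CH2:4][OH:3].C[C:1](CC(F)F)=[O:9]>>C[CH:4]=[O:3].C[C@H:1](CC(F)F)[OH:9]`.

Each of the two reactions drawn here, read from left to right, is an uncatalysed transfer of two hydrogens from an alcohol to a carbonyl group.

Same in both: ethanol is the alcohol, and it hands over two hydrogens, H4 from its carbon C4 and H3 from its oxygen O3. The partner is a ketone with carbonyl carbon C1, carbonyl oxygen O9 and a methyl group on C1. H4-C1 forms and H3-O9 forms; H4-C4 breaks and O3-H3 breaks. C4-O3 rises to a double bond and C1-O9 drops to a single bond.

The other substituent on C1 starts the same way in both ketones, with an unlabelled methylene carbon bonded directly to C1. In the methoxycarbonyloxy member that methylene carries the methoxycarbonyloxy group, attached through an oxygen. In the difluoromethyl member it carries the difluoromethyl group, one carbon with two fluorines and a hydrogen. That is the one change. The changed group sits neither on a reacting atom nor next to one: one methylene stands between it and C1.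

Products: ethanol becomes acetaldehyde in both. The ketone becomes a secondary alcohol, with the former H4 on C1 and the former H3 on O9, and the changed group stays on its methylene.

Electronic energy and the level B3LYP-D3(BJ)/def2-SVP hold for every barrier here; the energies in both media rest on the geometries optimised in the gas phase; at 1.0 kcal/mol or less a gap counts as too close to call; for either member a barrier is the height above the separated molecules.

The methoxycarbonyloxy member comes to a barrier of 20.1 kcal/mol in the gas phase, the difluoromethyl member to one of 20.9 kcal/mol, a gap of 0.8 kcal/mol: too close to call.

In a conductor-like polarizable continuum model of toluene the barrier is 21.4 kcal/mol for the methoxycarbonyloxy member and 22.6 kcal/mol for the difluoromethyl member: the methoxycarbonyloxy member has the lower one, by 1.2 kcal/mol.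

With the change of medium the methoxycarbonyloxy member's barrier moves by +1.3 kcal/mol and the difluoromethyl member's by +1.7 kcal/mol; the gap, the difluoromethyl member's barrier less the methoxycarbonyloxy member's, goes from +0.8 kcal/mol to +1.2 kcal/mol: a move of 0.4 kcal/mol.

Across 250 counted pairs of 226 reactions in this class, a single barrier moves by a median of 1.4 kcal/mol, the gap of a pair by a median of 0.2 kcal/mol, signs left aside; eight of ten gaps keep within 0.5 kcal/mol; 136 of the pairs have a gap that is called in the gas phase: in the conductor-like model of toluene the order is kept in 121 of these, turned round in none and too close to call in 15; this pair is among those counted.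

If a further pair of this class is in question, the gap in the gas phase carries over to the conductor-like model of toluene as it is, within 0.5 kcal/mol in eight cases of ten; a single barrier is another matter: its median move, 1.4 kcal/mol, is at least twice the gap's, 0.2 kcal/mol; the 0.5 kcal/mol comes from the spread of the gaps' moves and holds nothing of the error of the continuum model.

This pair's own move of the gap, 0.4 kcal/mol, lies within the 0.5 kcal/mol of eight in ten; the order of the two is too close to call in the gas phase and called in the conductor-like model of toluene, with the methoxycarbonyloxy member the lower.

How often such an estimate holds was counted on some computed cases of the class; for further cases it may hold less often.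

B3LYP-D3(BJ)/def2-SVP puts the gas-phase barriers too low: on the same geometries ωB97M-V/def2-TZVP gives 28.9 kcal/mol for the methoxycarbonyloxy member and 29.9 kcal/mol for the difluoromethyl member.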